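What can be read off the drawing before any energy is asked for? In `C[CH2:6][CH2:2][N:5](O)[N:8]=[O:4]` the nitrogen N5 carries three things: a hydroxyl group, the nitroso group made of N8 and O4, and the methylene carbon C2 of a propyl chain. C2 is bonded to a second methylene, C6, and C6 bears the terminal methyl group. The products are `O[N:5]=[CH2:2]` and `C[CH2:6][N:8]=[O:4]`. Setting them beside the reactant shows which bonds must change. C2-C6 breaks and N5-N8 breaks, while C6-N8 forms, so the ethyl fragment passes from carbon to the nitroso nitrogen. C2-N5 rises to a double bond, and the hydroxyl group stays on N5 throughout.

What does the saddle point look like? Four of the labelled atoms, C2, C6, N8 and N5, form a ring there, and O4 stands outside that ring. Its geometry, and those of the minima on both sides of it, were optimised at B3LYP-D3(BJ)/def2-SVP in the gas phase.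

What has to be fixed before a barrier means anything? The convention: barriers are counted from the minimum at the reactant end of the path; unless something else is named they are given in electronic energy, in the gas phase, at B3LYP-D3(BJ)/def2-SVP.

A sceptic then asks how firmly any such number is tied to the level that produced it. What does a single point at another level on the same geometries do to the barrier? For one of them, set against B3LYP-D3(BJ)/def2-SVP, M06-2X/def2-TZVP//B3LYP-D3(BJ)/def2-SVP raises the barrier, counted from the minimum at the reactant end of the path, by 5.2 kcal/mol, both in electronic energy in the gas phase. And for the remaining one? There, set against B3LYP-D3(BJ)/def2-SVP, ωB97M-V/def2-TZVP//B3LYP-D3(BJ)/def2-SVP raises the barrier, counted from the minimum at the reactant end of the path, by 3.9 kcal/mol, both in electronic energy in the gas phase.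

With the shifts known, how high is the barrier itself at each of the three levels? Taken in the same order, on the geometries optimised at B3LYP-D3(BJ)/def2-SVP, the saddle point's and those of the minima on both sides, the barrier in electronic energy above the minimum at the reactant end of the path in the gas phase comes to 72.2 kcal/mol at B3LYP-D3(BJ)/def2-SVP, 77.4 kcal/mol at M06-2X/def2-TZVP and 76.2 kcal/mol at ωB97M-V/def2-TZVP.

One question is left, and it concerns the two ends of the path. Where does the minimum at the product end lie relative to the reactant? At the geometry's own level the calculation finds a reaction energy in electronic energy between the minima at the two ends of the path at B3LYP-D3(BJ)/def2-SVP in the gas phase that comes to 14.1 kcal/mol. The single points bring a reaction energy in electronic energy between the minima at the two ends of the path at M06-2X/def2-TZVP//B3LYP-D3(BJ)/def2-SVP in the gas phase that comes to 12.2 kcal/mol, and then a reaction energy in electronic energy between the minima at the two ends of the path at ωB97M-V/def2-TZVP//B3LYP-D3(BJ)/def2-SVP in the gas phase that comes to 11.4 kcal/mol.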